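`Brc1ccc(C(c2ccc(Br)cc2)[S@H+:3][SiH2-:4])cc1`

The reacting atoms are S3, Si4 and H3, and the drawing shows what sits on them: `Brc1ccc(C(c2ccc(Br)cc2)[S@H+:3][SiH2-:4])cc1>>Brc1ccc(C(c2ccc(Br)cc2)[S:3][SiH3:4])cc1`.

On the left, S3 carries a formal positive charge and three neighbours: H3, Si4 and a carbon that bears two bromine-substituted benzene rings. Si4 carries a formal negative charge and two further hydrogens. On the right, both formal charges are gone, and the carbon with its two rings is still on S3.

As drawn, from left to right, this step is a shift of a hydrogen from sulfur to silicon in the Lewis adduct of a silylene with a single thiol molecule, the second half of the insertion into the S-H bond, computed in the gas phase.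

Which bonds have to change? Si4-H3 forms and S3-H3 breaks. What distances mark the two ends of this move? H3 starts with S3-H3 measuring 1.35 Å at the reactant end of the path and ends with Si4-H3 measuring 1.49 Å at the product end of the path.

Where does H3 stand at the top of the path? The optimised structure, which has a single imaginary frequency of 817i cm-1, holds it between the two atoms, with 1.68 Å for Si4-H3 and 1.59 Å for S3-H3 at the transition state.

Charges are IAO charges and bond orders are Wiberg bond orders in the IAO basis, at B3LYP-D3(BJ)/def2-SVP. How far has each bond come by then? Si4-H3 stands at 54% of its change in bond order at the transition state, and S3-H3 stands at 53% of its change in bond order. Si4-H3 and S3-H3 are about equally far along at the transition state, with a synchronicity of 0.99 at the transition state. And where does this point lie between the two ends? The saddle point is central, and the path has a single stage.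

The reactant has opposite formal charges on neighbouring atoms. What happens to the charge on these atoms as the hydrogen moves across? The calculation starts from Si4 with a charge of -0.08 e at the reactant end of the path, beside S3 with a charge of 0.20 e. The top of the path has Si4 with a charge of 0.16 e at the transition state, beside S3 with a charge of -0.03 e. And the travelling atom? The path holds H3 with a charge of 0.10 e at the reactant end of the path, then H3 with a charge of 0.06 e at the transition state.

How high is the climb to this point? Unless something else is named, barriers are counted from the reactant at its lowest located minimum and given in electronic energy, in the gas phase, at ωB97X-D/def2-TZVP//B3LYP-D3(BJ)/def2-SVP. The hydrogen shift has to pass a barrier that comes to 17.3 kcal/mol in electronic energy above the reactant at its lowest located minimum at ωB97X-D/def2-TZVP//B3LYP-D3(BJ)/def2-SVP in the gas phase.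

Where does the step end? The neutral product `[SiH3]SC(c1ccc(Br)cc1)c1ccc(Br)cc1` closes it, with a reaction energy that comes to -48.0 kcal/mol in electronic energy between the reactant and the product, each at its lowest located minimum at ωB97X-D/def2-TZVP//B3LYP-D3(BJ)/def2-SVP in the gas phase.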